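A: Take the structures as drawn: `Cl[B:9](Cl)[CH2:5]/[CH:4]=[CH:6]/C1CCCC1>>Cl[B:9](Cl)[C@H:6](C1CCCC1)[CH:4]=[CH2:5]`. On the left, B9 carries two chlorines and sits on C5, a methylene end. C5 is joined to C4, and C4 has a double bond to C6, the carbon that bears the cyclopentyl ring.

B: And on the right?

A: B9 still carries both chlorines, but now it sits on C6, next to the ring. C4 has a double bond to C5, which is now a terminal methylene end.

B: Then which bonds change?

A: B9-C6 forms and B9-C5 breaks. C5-C4 rises to a double bond, and C4-C6 drops to a single bond. As drawn, from left to right, this step is a 1,3-borotropic shift of an allylboron compound.

B: Where do the structures come from?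

A: The saddle point and the minima on both sides were optimised at B3LYP-D3(BJ)/def2-SVP in the gas phase. Every other level here is a single point on those geometries.

B: What is still open, then?

A: How high the saddle point stands above the reactant, and how far that number differs from level to level.

B: Does the dispersion term change it? Does the basis set? Does a different functional?

A: For the energies, unless something else is named, barriers are counted from the reactant at its lowest located minimum and given in electronic energy, in the gas phase, at B3LYP-D3(BJ)/def2-SVP.

B: Begin with the same basis set and the dispersion term left out.

A: At B3LYP-D3(BJ)/def2-SVP, in electronic energy, the D3(BJ) dispersion term lowers the barrier, counted from the reactant at its lowest located minimum, by 2.7 kcal/mol.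

B: Now keep the dispersion term and change the basis set.

A: From B3LYP-D3(BJ)/def2-SVP to B3LYP-D3(BJ)/6-31G(d)//B3LYP-D3(BJ)/def2-SVP the barrier, counted from the reactant at its lowest located minimum, moves by 0.1 kcal/mol: the two values count as about the same; both barriers are in electronic energy in the gas phase.

B: Then a different functional and a different basis set at once.

A: From B3LYP-D3(BJ)/def2-SVP to ωB97X-D/def2-TZVP//B3LYP-D3(BJ)/def2-SVP the barrier, counted from the reactant at its lowest located minimum, falls by 1.3 kcal/mol; both barriers are in electronic energy in the gas phase.

B: Now the barriers themselves, in that order, opening with the level of the geometry.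

A: Keeping the structures of the saddle point and of the minima on both sides as B3LYP-D3(BJ)/def2-SVP gave them, the barrier in electronic energy above the reactant at its lowest located minimum in the gas phase is 23.3 kcal/mol at B3LYP-D3(BJ)/def2-SVP, 26.0 kcal/mol at B3LYP/def2-SVP, 23.2 kcal/mol at B3LYP-D3(BJ)/6-31G(d) and 22.0 kcal/mol at ωB97X-D/def2-TZVP.

B: And the reaction energies, in the same order of levels?

A: The calculation arrives at a reaction energy that comes to 2.0 kcal/mol in electronic energy between the reactant and the product, each at its lowest located minimum at B3LYP-D3(BJ)/def2-SVP in the gas phase. Next comes a reaction energy that comes to 4.5 kcal/mol in electronic energy between the reactant and the product, each at its lowest located minimum at B3LYP/def2-SVP//B3LYP-D3(BJ)/def2-SVP in the gas phase. The third entry is a reaction energy that comes to 2.7 kcal/mol in electronic energy between the reactant and the product, each at its lowest located minimum at B3LYP-D3(BJ)/6-31G(d)//B3LYP-D3(BJ)/def2-SVP in the gas phase. The series closes with a reaction energy that comes to 2.3 kcal/mol in electronic energy between the reactant and the product, each at its lowest located minimum at ωB97X-D/def2-TZVP//B3LYP-D3(BJ)/def2-SVP in the gas phase.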